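What correction does the reaction energy of this step take, and what margin do I keep for a further step of the same class?

Five atoms make up the ring in which the bonds change, and the reaction as drawn is `Br[C:1]#[N+:6][O-:5].Cc1cccc(/[CH:3]=[N:4]/C)c1>>Cc1cccc([C@@H:3]2[O:5][N:6]=[C:1](Br)[N:4]2C)c1`. As drawn, from left to right, this step is a 1,3-dipolar cycloaddition of a nitrile oxide to an imine.

Start on the left side, with its two separate molecules. The first is the nitrile oxide `[O-:5][N+:6]#[C:1]Br`. In it, C1 is joined by a triple bond to N6, and N6, with a formal positive charge, is bonded to O5, with a formal negative charge. A bromine atom sits on C1. The second molecule is the imine `C/[N:4]=[CH:3]/c1cccc(C)c1`, with a double bond between C3 and N4. C3 carries one hydrogen and a benzene ring, which has a methyl group meta to the imine carbon. N4 carries a methyl group of its own, and the drawing has the imine as its E form.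

The right side holds one molecule, `Cc1cccc([C@@H:3]2[O:5][N:6]=[C:1](Br)[N:4]2C)c1`. Two bonds form: C1-N4 joins the carbon of the nitrile oxide to the imine nitrogen, and O5-C3 joins its oxygen to the imine carbon. C1-N6 drops to a double bond, and N4-C3 drops to a single bond. No bond is gone entirely. The new ring holds one oxygen, two nitrogens and two carbons, and the product is drawn with no formal charges. C3 is a stereocentre in the product, drawn in a single configuration.

A reaction energy here is the product side's energy less the reactant side's, taken between the separate, relaxed molecules of the two sides; geometries, harmonic frequencies and energies are all computed at B3LYP-D3(BJ)/def2-SVP in the gas phase; in this class two molecules become one. The electronic reaction energy of this step, -43.2 kcal/mol, becomes -39.8 kcal/mol with zero-point energy: the correction amounts to +3.4 kcal/mol. Zero-point energy is what vibrations hold even at absolute zero; where two molecules join, part of their translation and rotation turns into new vibrations, which add to the product side's zero-point energy. Across all classes, over 22,029 computed steps in which two molecules become one (none larger than 28 non-hydrogen atoms), the middle one of the corrections is +4.5 kcal/mol; four in five stay between +3.4 kcal/mol and +5.6 kcal/mol; so a step of no known class is estimated by its electronic reaction energy plus 4.5 kcal/mol, with 1.1 kcal/mol as the margin. That margin comes from the classes counted, most of them cycloadditions, and holds less often outside them. Counting this class alone, 74 steps give a median correction of +4.1 kcal/mol, four in five between +3.5 kcal/mol and +5.0 kcal/mol; this step's own correction lies under that range. The reaction energy with zero-point energy of a further step of this class is estimated by its electronic reaction energy plus 4.1 kcal/mol, the margin being 0.9 kcal/mol (how far that range reaches from its median); the margins told here describe the correction's spread, not the reaction energy's accuracy. This step by the coarser rule: -38.7 kcal/mol, against -39.8 kcal/mol from the calculation, a gap of 1.1 kcal/mol, inside that rule's margin of 1.1 kcal/mol. With the class's median instead, -43.2 kcal/mol plus 4.1 kcal/mol makes -39.1 kcal/mol, 0.7 kcal/mol away from the computed -39.8 kcal/mol, inside the class's margin of 0.9 kcal/mol; on this step the class's rule is the closer of the two; a step beyond the end of the class's range that lies nearer the median can still lie inside the class's margin, which is that range's longer side.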